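I start at the reactant end, with the chain still open and every bond as drawn. Here is the reaction: `C[C:9](/[CH:2]=[C:6](/Oc1ccccc1)[CH:8]=[CH2:1])=[C:4]=O>>C[C:9]1=[CH:2][C:6](Oc2ccccc2)=[CH:8][CH2:1][C:4]1=O`. As drawn, from left to right, this step is a six-electron ring closure of a dienylketene to a cyclohexa-2,4-dienone.

I go along the chain atom by atom. C4 is the ketene carbon, double-bonded to oxygen and to C9. C9 carries the methyl group and is joined to C2. C2 is double-bonded to C6. C6 carries the phenoxy group and is joined to C8. C8 is double-bonded to C1, the methylene end.

The two ends of the chain are C4 and C1. One bond forms between them: C4-C1 closes. The ring of the drawn product has six members. The other bonds shift along the chain. C9-C2 rises to a double bond, and so does C6-C8. C4-C9 drops to a single bond, and so do C2-C6 and C8-C1. The phenoxy group stays on C6 and the methyl group stays on C9. C4 keeps its oxygen as a ring carbonyl.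

Now I follow the path. What follows is electronic energy at B3LYP-D3(BJ)/def2-SVP in the gas phase wherever nothing else is named, with each barrier counted from the minimum at the reactant end of the path. The charges are IAO charges and the bond orders are of Wiberg's kind, in the IAO basis. I keep my eye on C4-C1 from here.

Where does the transition state lie? The transition state lies at 39% of the stretch of the path in which the bonds change. I look at the new bond between C4 and C1 there. 39% into the stretch of the path in which the bonds change, the electronic energy at B3LYP-D3(BJ)/def2-SVP in the gas phase stands at 7.7 kcal/mol above the minimum at the reactant end of the path; C4-C1 is 2.24 Å long (bond order 0.27).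

How high is the barrier? The calculation gives a barrier in electronic energy above the minimum at the reactant end of the path at B3LYP-D3(BJ)/def2-SVP in the gas phase that comes to 7.7 kcal/mol. Beside it stands a barrier in electronic energy above the minimum at the reactant end of the path at ωB97M-V/def2-TZVP//B3LYP-D3(BJ)/def2-SVP in the gas phase that comes to 11.4 kcal/mol.

How far has the bond change come at the transition state? Judged by how far the bond change has come at the transition state, 26% (under 40% early, over 60% late), the transition state is early; the per cent of the stretch says where it lies on the way, which is another measure.

How far along the stretch does C4-C1 reach half of its change? C4-C1 reaches half of its change at 54% of the stretch of the path in which the bonds change. The path as a whole comes next. The path runs in one stage.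

I turn to C4-C1 once more, toward the ring. 96% into the stretch of the path in which the bonds change, the electronic energy at B3LYP-D3(BJ)/def2-SVP in the gas phase stands at 22.5 kcal/mol below the minimum at the reactant end of the path; C4-C1 is 1.64 Å long (bond order 0.91). The point at 96% of that stretch is not the path's end: its energy stands 11.5 kcal/mol above the minimum at the product end of the path. The step comes with a reaction energy of -34.0 kcal/mol in electronic energy between the minima at the two ends of the path at B3LYP-D3(BJ)/def2-SVP in the gas phase.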